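Which groups sit on the reacting atoms? You can read them off the reaction as drawn: `C/[N:8]=[CH:1]/[C:5]([N+](=O)[O-])=[CH:3]\[O:6][C:4](C)=O>>C[N:8](/[CH:1]=[C:5](/[N+](=O)[O-])[CH:3]=[O:6])[C:4](C)=O`. The step drawn here, read from left to right, is a 1,5-shift of an acyl group from oxygen to nitrogen. Start with the reactant. N8 carries a methyl group and stands doubly bonded to C1, an imine carbon with one hydrogen. C1 is joined to C5, and C5 carries the nitro group. C5 is doubly bonded to C3, which bears one hydrogen and is joined to O6. O6 holds the acetyl group through its carbonyl carbon C4, and C4 carries a methyl group and a carbonyl oxygen. What happens to C4? It passes from O6 to N8: N8-C4 forms and O6-C4 breaks. And the chain between those two atoms? C3-O6 rises to a double bond, C5-C3 drops to a single bond, C1-C5 rises to a double bond, and N8-C1 drops to a single bond. What do you have in the product? N8 is an amide nitrogen, bonded to three carbons, and C3 with O6 is an aldehyde group on C5. A solvent model enters by single points alone, on the geometries optimised in the gas phase; each barrier stands above the reactant at its lowest located minimum; the level is B3LYP-D3(BJ)/def2-SVP throughout, and the kind of energy is electronic. This step has a barrier of 5.0 kcal/mol in the gas phase and one of 3.7 kcal/mol in a conductor-like polarizable continuum model of toluene; that makes a shift of -1.3 kcal/mol. With 155 steps of this class counted, eight of ten shifts lie from -1.5 kcal/mol to -0.2 kcal/mol, around a median of -0.9 kcal/mol; this step is one of the counted; it lies within that span. For a further step that belongs to this class, the class's rule gives that step's barrier in the conductor-like model of toluene as the one in the gas phase less 0.9 kcal/mol, in most cases within 0.7 kcal/mol, the span's greatest distance from the median; such a margin leaves the continuum model's own error aside; with 0.7 kcal/mol of margin on 0.9 kcal/mol, eight cases of ten share the sign of the shift, while its size runs from -1.5 kcal/mol to -0.2 kcal/mol. Taking this step as the case, 5.0 kcal/mol less 0.9 kcal/mol is 4.1 kcal/mol; in the conductor-like model of toluene the calculation finds 3.7 kcal/mol; the two lie 0.4 kcal/mol apart, inside the margin; had nothing been taken off, 1.3 kcal/mol would lie between the two.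

How often such an estimate holds was counted on some computed cases of the class; for further cases it may hold less often.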